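How high is the barrier, how long are the two new bonds at the transition state, and what kind of transition state does the step `O=S(=O)(c1ccccc1)[N:1]=[N+:4]=[N-:8].O=C[CH:2]=[CH2:5]>>O=C[C@H:2]1[N:8]=[N:4][N:1](S(=O)(=O)c2ccccc2)[CH2:5]1` pass through?

The forecaster thought that both molecules should be poor in electrons. The step drawn here, read from left to right, is a 1,3-dipolar cycloaddition of an azide to an alkene. Partner A is `[N-:8]=[N+:4]=[N:1]S(=O)(=O)c1ccccc1`, which bears N1, N4 and N8, and partner B is `[CH2:5]=[CH:2]C=O`, which bears C2 and C5. The azide chain holds three nitrogens in a row, N1, N4 and N8, and N1 bears the sulfonyl group. C2 bears the formyl group, and C5 is the methylene end of the double bond. The new bonds are N1-C5 and N8-C2, and they close the ring of five atoms drawn in the product. C5-C2 drops to a single bond, and N1-N4 drops to a single bond.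

The forecaster reasoned that the sulfonyl group would drain electron density from the azide. It reasoned that the formyl group would drain it from the alkene in the same way. It concluded that the two molecules should find no good orbital match, and that this lack of complementarity should keep the barrier above what an electron-rich alkene would show. The forecaster judged that the two new bonds should not form evenly. N1 should carry the more available lone-pair density, and it should reach for C5. C5 was thought to be the position made electrophilic by the conjugated aldehyde. The forecaster expected N1-C5 to be the more advanced bond; it expected N8-C2 to stay noticeably longer. The forecaster concluded that both bonds would still be beyond their final lengths and the alkene only moderately pyramidalized. It judged that the transition state should therefore be central.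

Now to the calculation, beginning with the geometry. The path runs in one stage, and the saddle point has a single imaginary frequency of 392i cm-1. Of the stretching of the two forming bonds in the imaginary mode, N1-C5 makes up 53%.

The optimised saddle point has N1-C5 measuring 2.00 Å at the transition state. The forecast of 2.05 Å for N1-C5 is 0.05 Å longer than the calculated value and counts as a hit. The other new bond comes out with N8-C2 measuring 2.29 Å. The forecast of 2.35 Å for N8-C2 is 0.06 Å longer than the calculated value and counts as a hit. The closed ring has N1-C5 measuring 1.47 Å at the product end of the path and N8-C2 measuring 1.49 Å.

The next question concerns the bonding at the saddle point. By bond order is meant the Wiberg bond order in the IAO basis, by charge the IAO charge, at B3LYP-D3(BJ)/def2-SVP. With that measure, the saddle point has a bond order of 0.42 for N1-C5 at the transition state and a bond order of 0.30 for N8-C2. Within the two partners it has a bond order of 1.38 for N1-N4, a bond order of 1.46 for C5-C2 and a bond order of 2.16 for N8-N4. Measured against the whole path, N1-C5 stands at 43% of its change in bond order, and N8-C2 stands at 31% of its change in bond order. On average the two forming bonds stand at 37% of their change in bond order, with a synchronicity of 0.83 at the transition state. On the look of the transition state, the blind forecast that the transition state would be central does not hold: the transition state is early.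

In the frontier orbitals, the gap from the HOMO of partner B to the LUMO of partner A at B3LYP-D3(BJ)/def2-SVP, 4.9 eV, is smaller than the gap from the HOMO of partner A to the LUMO of partner B at B3LYP-D3(BJ)/def2-SVP, 5.7 eV.

What remains is the height of the climb. What follows is electronic energy at ωB97M-V/def2-TZVP on geometries from B3LYP-D3(BJ)/def2-SVP in the gas phase wherever nothing else is named, with each barrier counted from the complex of the two partners. The ring closure is worth a -22.8 kcal/mol reaction energy in electronic energy between the minima at the two ends of the path at ωB97M-V/def2-TZVP//B3LYP-D3(BJ)/def2-SVP in the gas phase. On the cost of reshaping the two molecules, the electronic distortion energy of partner A at B3LYP-D3(BJ)/def2-SVP in the gas phase, 23.6 kcal/mol, is larger than that of partner B, 7.7 kcal/mol. Against that cost stands an electronic interaction energy of -22.3 kcal/mol between the two distorted partners at the transition state at B3LYP-D3(BJ)/def2-SVP in the gas phase. With the saddle point and the minima on both sides kept as optimised at B3LYP-D3(BJ)/def2-SVP, the barrier in electronic energy above the complex of the two partners in the gas phase comes to 17.0 kcal/mol at B3LYP-D3(BJ)/def2-SVP, 22.1 kcal/mol at M06-2X/def2-TZVP, 20.0 kcal/mol at ωB97X-D/def2-SVP, 22.1 kcal/mol at ωB97X-D/def2-TZVP and 20.9 kcal/mol at ωB97M-V/def2-TZVP. The blind forecast of 22.0 kcal/mol for the barrier in electronic energy above the complex of the two partners at ωB97M-V/def2-TZVP//B3LYP-D3(BJ)/def2-SVP in the gas phase lies 1.1 kcal/mol over the calculated value and counts as a hit.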